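Two bonds have to be made in `Clc1cccc([C:6]#[N+:3][O-:7])c1.C[C:9]1=[CH:5]C1>>C[C@@:9]12C[C@@H:5]1[C:6](c1cccc(Cl)c1)=[N:3][O:7]2`: C6-C5 and O7-C9. None of the bonds breaks outright. C6-N3 drops to a double bond, and C5-C9 drops to a single bond. O7-N3 is drawn single on both sides.

What are the two partners? The first is a nitrile oxide: C6 is triple-bonded to N3, N3 bears a formal plus charge, and O7 bears a formal minus charge. C6 carries a benzene ring with a chlorine in the meta position. The second is a methylcyclopropene: C9 and C5 are the two doubly bonded carbons of a three-membered ring, and a methylene carbon is its third member. C9 carries the methyl group, and C5 carries a hydrogen.

Which end meets which? O7 bonds to C9, the carbon with the methyl group, and C6 bonds to C5, the carbon with the hydrogen. C6, N3 and O7 form a chain of three atoms, and its two ends bind C5 and C9. Both new bonds belong to the same step.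

What does the product look like? A five-membered ring runs through C6, N3, O7, C9 and C5, and it shares C5 and C9 with the three-membered ring, which survives. C6 now has three neighbours: the benzene ring, N3 and C5. O7 has two, N3 and C9. C9 has four: the methyl carbon, the methylene carbon, C5 and O7. C5 has its hydrogen, the methylene carbon, C9 and C6. C5 and C9 are stereocentres as drawn, and the product bears no formal charge.

What stands between the two ends of the step? At the saddle point the reacting atoms form a ring of five atoms: C6, N3, O7, C9 and C5.

No structure was relaxed in a solvent: each number there rests on single points at the gas-phase geometries and is set against the gas phase; energies are electronic, at B3LYP-D3(BJ)/def2-SVP, the barrier counted from the complex of the two partners; 0.5 kcal/mol or less counts as about the same. The calculation finds a barrier of 12.1 kcal/mol in the gas phase for this step.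

In acetonitrile the conductor-like model raises the barrier by 0.5 kcal/mol and SMD raises it by 0.7 kcal/mol: the first counts as about the same as in the gas phase. The methyl group stands on C9 in both the partner and the product. In toluene the conductor-like model raises the barrier by 0.3 kcal/mol and SMD raises it by 0.7 kcal/mol: the first counts as about the same as in the gas phase. In the conductor-like model the barrier comes out about the same in acetonitrile and in toluene: 0.2 kcal/mol apart.

By charge is meant the IAO charge. The labelled atoms are C6, N3 and O7 of the nitrile oxide and C5 and C9 of the methylcyclopropene: C6-C5 and O7-C9 form, C6-N3 drops to a double bond, C5-C9 drops to a single bond, and O7-N3 is drawn single on both sides. Signs aside, the labelled atoms bear about as much charge at the transition state as at the reactant end of the path. Of every 100 steps computed alike whose labelled atoms bear about as much charge, signs aside, at the transition state, acetonitrile in the conductor-like model lowers the barrier in 51, leaves it about the same in 33 and raises it in 16: this step is one of the 33 with about the same barrier; in SMD acetonitrile raises this step's barrier.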